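The ring to keep in view is the one the four reacting atoms make at the saddle point, in this reaction as drawn: `C[C:3](=O)[CH:6](C)[C:9](=O)[C:4](N)=O>>C[CH:6]=[C:9]=O.C[C:3](=O)[C:4](N)=O`. What changes in this step is this: a carbon-carbon bond forms, two carbon-carbon bonds break and a carbon-carbon single bond becomes a double bond; the class of this step holds steps that start from one molecule, taken from two public data sets and computed anew, that share one pattern of such changes with it. The class takes in which changing bonds share an atom and leaves out all else in a structure; in size the members go up to 10 non-hydrogen atoms.

Notes on the drawing. The reactant `C[C:3](=O)[CH:6](C)[C:9](=O)[C:4](N)=O` is one open-chain amide with two ketone groups. Start at the methyl end of the backbone. C3 is a ketone carbon: it bears its oxygen and a methyl group, and it is bonded to C6. C6 carries a hydrogen and a methyl group and links C3 to C9. C9 is the second ketone carbon, with its oxygen, and it is bonded to C4. C4 is the amide carbon, with its oxygen and its amino group. The four reacting atoms lie along the chain in the order C3, C6, C9, C4, and the two ends of that stretch, C3 and C4, are both carbonyl carbons with no bond between them in the reactant.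

The changes: C4-C3 forms between those two ends. C6-C3 breaks. C9-C4 breaks. C6-C9 rises to a double bond. One molecule gives two. The first product, `C[CH:6]=[C:9]=O`, is methylketene: what is new is the double bond C6-C9, and C9 now bears C6 and its oxygen alone. The second, `C[C:3](=O)[C:4](N)=O`, has the new bond C4-C3, which joins the ketone carbon C3 directly to the amide carbon C4.

The two barriers told here count from the minimum at the reactant end of the path; in this class one molecule passes through the saddle point; all at B3LYP-D3(BJ)/def2-SVP in the gas phase, the geometries and harmonic frequencies too. The zero-point energy is the vibrational energy left at absolute zero; the saddle point's share less the starting point's is added to the electronic barrier. For this step the calculation gives 74.9 kcal/mol in electronic energy and 72.3 kcal/mol with zero-point energy: its correction is -2.6 kcal/mol. 406 of this class's steps give a median correction of -2.8 kcal/mol; their middle four fifths span -3.8 kcal/mol to -2.0 kcal/mol; the step told here lies inside that range. For a further step of the class: its electronic barrier less 2.8 kcal/mol, margin 1.0 kcal/mol: enough in at least four of five counted steps. For this step the median correction gives 72.1 kcal/mol, the computed barrier 72.3 kcal/mol: a gap of 0.2 kcal/mol, inside the margin.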